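Let us start with what the forecaster could see, and what not. It saw the two drawn molecules, the product, the list of bonds that change, the method and the question. It saw no energy, no length and no bond order. You are in the same position for the next minute, so look at the structures with me. The whole reaction is `CS(=O)(=O)[C:6]([CH:9]=[CH2:5])=[CH2:3].O=[N+]([O-])[CH:7]=[CH2:4]>>CS(=O)(=O)[C:6]1=[CH:9][CH2:5][CH2:4][C@@H:7]([N+](=O)[O-])[CH2:3]1`. To fix the names, partner A is `[CH2:5]=[CH:9][C:6](=[CH2:3])S(C)(=O)=O`, which bears C3, C5, C6 and C9, and partner B is `[CH2:4]=[CH:7][N+](=O)[O-]`, which bears C4 and C7. On partner A the methylsulfonyl group stands on C6, and C3 and C5 are the two methylene ends of the four-carbon chain. On partner B the nitro group stands on C7, and C4 is the methylene end. Two new bonds are needed: C5-C4 forms and C3-C7 forms, and a six-membered carbon ring results in the product.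

What did the forecaster make of this? The forecaster reasoned that the nitro group on C7 makes C4 the electrophilic end of partner B, so it expected the bond at C4 to be the shorter of the two at the saddle point. It expected C3-C7 to be considerably longer, since it thought that C7 carries the nitro group and that C3 lies next to the carbon with the sulfonyl group. The forecaster argued that the methylsulfonyl group drains electron density from partner A, so that both partners would be poor in electrons and mismatched in polarity. It reasoned that such a mismatch should weaken the orbital interaction, and that this should raise the barrier. The forecaster judged that both forming bonds would still be stretched, and it therefore expected an early transition state.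

Now to the calculation, and geometry comes before energy. Where do the reacting atoms stand at the saddle point? They form a ring of six atoms, in the endo shape, and the vibration along the path appears as a single imaginary frequency of 436i cm-1. The optimised structure has a C5-C4 distance of 2.11 Å at the transition state. On that distance, the forecast of 2.12 Å for C5-C4 was 0.01 Å too long, which counts as a hit. The other new bond comes with a C3-C7 distance of 2.48 Å. The forecast of 2.52 Å for C3-C7 was 0.04 Å too long, which counts as a hit.

How far have these bonds come? You need a convention for that question: by bond order is meant the Wiberg bond order in the IAO basis, by charge the IAO charge, at B3LYP-D3(BJ)/def2-SVP. With it, C5-C4 has covered 42% of the way to its product bond order at the transition state, and C3-C7 has covered 23% of the way to its product bond order. For the pair, the two forming bonds have made 32% of their change in bond order on average. As to where the saddle point lies on the path, the blind forecast that the transition state would be early holds: the transition state is early.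

You may also ask which way charge moves between the two molecules. In the calculation, partner A has given up 0.14 e of charge at the transition state.

What remains is the height of the climb. A word on conventions before it: unless something else is named, an energy here is an electronic energy at ωB97M-V/def2-TZVP on geometries from B3LYP-D3(BJ)/def2-SVP in the gas phase, and a barrier is counted from the separated molecules. At the level of the geometry the computation yields a barrier in electronic energy above the separated molecules at B3LYP-D3(BJ)/def2-SVP in the gas phase that comes to 5.0 kcal/mol. The refined energy comes out as a barrier in electronic energy above the separated molecules at ωB97M-V/def2-TZVP//B3LYP-D3(BJ)/def2-SVP in the gas phase that comes to 13.3 kcal/mol. Regarding this height, the blind forecast of 22.0 kcal/mol for the barrier in electronic energy above the separated molecules at ωB97M-V/def2-TZVP//B3LYP-D3(BJ)/def2-SVP in the gas phase was 8.7 kcal/mol too high.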